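`c1(OCc2oc3[CH2:6][N:4]([CH2:5]Cc3n2)[C:2](=[O:1])[c:7]2c(F)ccc[c:3]2F)cccc(c1)F`

On one side of C2-N4 sits the carbonyl, with O1 on C2 and a benzene ring on C7 that carries fluorine on both ring carbons beside C7, one of them C3; on the other side sit two ring methylenes, C5 and C6, both bonded to N4, in this molecule: `c1(OCc2oc3[CH2:6][N:4]([CH2:5]Cc3n2)[C:2](=[O:1])[c:7]2c(F)ccc[c:3]2F)cccc(c1)F`. The step is a turn about the carbon-nitrogen bond in a tertiary amide. C6 is the methylene bonded directly to the oxazole ring, and C5 is bonded to a further methylene, which completes the six-membered ring on the oxazole. The oxazole shares a carbon-carbon edge with that ring, and its remaining ring carbon carries a chain of methylene and oxygen leading out to a second benzene ring with one fluorine. The structures and energies were computed with a neural network potential, OrbMol v2. Now the open questions. Which of C5 and C6 faces O1 at each end? Does N4 keep its three neighbours in one plane on the way up, or does it fold? How far does C2-N4 stretch at the top? Does the fluorinated ring on C7 sit still while the amide turns? How tall is the barrier, and do the two ends come out level?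

Start with the ends. At the outset C6 stands on the side of O1, and at the finish C5 does. The dihedral angle O1-C2-N4-C6 is about 5° at the outset, -74° at the top and about -175° at the finish. The dihedral angle O1-C2-N4-C5 reads 56° at the top, against about 180° at the outset and about 0° at the finish. At the top both groups on N4 lean toward O1, one on each face of the carbonyl plane.

Next, the bonds around the nitrogen and the carbonyl. C2-N4 is 1.43 Å at the top, against 1.36 Å at the outset and 1.36 Å at the finish. The total of the bond angles around N4 reads about 340° at the top, against 360° at the outset and 360° at the finish. At the outset C2-O1 is 1.22 Å, at the top 1.20 Å, at the finish 1.22 Å. At the top C2-C7 reads 1.50 Å; it is 1.51 Å at the outset and 1.51 Å at the finish.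

Then the fluorinated ring. The group joined through C2-C7 turns as well: the twist about C2-C7 (zero when flat) is about 80° at the outset, about 40° at the top and about 65° at the finish. OrbMol v2 was fitted to ωB97M-V with def2-TZVPD. On to the energies, from the same calculation. Numbers mean gas-phase electronic energy, counted from the starting minimum. The climb from the start to the top takes a barrier of 18.9 kcal/mol. The path began from a single initial conformer. The end lies at 0.3 kcal/mol against the start, which counts as level. Just one of the two paths over the top was computed.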